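`Clc1cccc([C:8]2=[CH:5][CH2:6][C:1](=[O:9])[CH2:2]2)c1`

Which bonds have to be made and broken? Find C6-C1 and C2-C1 in the step as drawn, `Clc1cccc([C:8]2=[CH:5][CH2:6][C:1](=[O:9])[CH2:2]2)c1>>[O+:9]#[C-:1].Clc1cccc([C:8]([CH:5]=[CH2:6])=[CH2:2])c1`. As drawn, from left to right, this step is a cheletropic loss of carbon monoxide from a cyclic ketone to a diene.

What do you see on the left? A ketone with a five-membered ring. The ring runs C8, C5, C6, C1, C2 and closes back on C8. C1 is the carbonyl carbon, double-bonded to O9, and it has a methylene group on each side, C6 and C2. C8 and C5 share the double bond of the ring. C5 carries one hydrogen, and C8 carries a phenyl ring with a chlorine meta to the point of attachment.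

And on the right? You now have two separate molecules. One is carbon monoxide, made of C1 and O9 alone, drawn with a formal positive charge on O9 and a formal negative charge on C1. The other is an open chain of four carbons, C2, C8, C5, C6, with methylene ends at C2 and C6.

Which bonds are gone? C6-C1 and C2-C1 are both lost, and the drawing shows no new bond between atoms that were apart on the left. C6-C5 rises to a double bond, and C8-C2 rises to a double bond. C5-C8 drops to a single bond, and C1-O9 rises to a triple bond.

A reaction energy is the difference between the separate, relaxed molecules of the two sides; the geometries come from B3LYP-D3(BJ)/def2-SVP and stay the same at both levels; electronic energies in the gas phase are used throughout. From B3LYP-D3(BJ)/def2-SVP to B3LYP-D3(BJ)/def2-TZVP this step's reaction energy goes from 32.0 kcal/mol to 25.3 kcal/mol: a shift of -6.7 kcal/mol. Among the 454 steps counted for this class, shifts run from -6.9 kcal/mol to -5.6 kcal/mol in eight cases of ten, with a median of -6.3 kcal/mol; this step is among those counted and lies inside that span. With a further step of this class in hand, the reaction energy at B3LYP-D3(BJ)/def2-TZVP is estimated as the one at B3LYP-D3(BJ)/def2-SVP less 6.3 kcal/mol, usually to within 0.7 kcal/mol, that span's farthest reach from its median; the margin tells how well the one level can stand in for the other in this class, not how accurate either is. Applied to this step, the rule turns 32.0 kcal/mol into 25.7 kcal/mol (less 6.3 kcal/mol); the calculation at B3LYP-D3(BJ)/def2-TZVP has 25.3 kcal/mol, 0.4 kcal/mol away, inside the margin.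

How often such an estimate holds was counted on some computed cases of the class; for further cases it may hold less often.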